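`[Pd:5]([CH2:3][CH2:4]c1c(C(c2c(C(=O)OC)c(C)[nH]c2C)=O)cccc1)([Cl:1])<-[P:2](c1ccccc1)(c1ccccc1)c1ccccc1`

The organic partner here is the chain C3-C4, bound to Pd5 through C3; C4 holds H4 and a benzene ring, and the neighbouring ring position carries a ketone leading to a pyrrole ring with a methyl ester and methyl groups. How much does it cost H4 to move onto the metal? Here is the step: `[Pd:5]([CH2:3][CH2:4]c1c(C(c2c(C(=O)OC)c(C)[nH]c2C)=O)cccc1)([Cl:1])<-[P:2](c1ccccc1)(c1ccccc1)c1ccccc1>>[PdH:5]<-1(<-[P:2](c2ccccc2)(c2ccccc2)c2ccccc2)([Cl:1])<-[CH:4](=[CH2:3]1)c1c(cccc1)C(=O)c1c(c(C)[nH]c1C)C(=O)OC`. What happens here is the loss of a beta hydrogen from a palladium alkyl to the metal. In the starting complex Pd5 bears triphenylphosphine and chloride. Energies and coordinates come from OrbMol v2 (a neural network potential). At the start H4 and C4 are held by Pd5 in an agostic contact that is not drawn. In the drawing Pd5-H4 forms while C4-H4 breaks; C4 joins Pd5 as part of the bound alkene.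

A forecaster saw the drawing, the type of step and a note on the start, and no number. It reasoned that the start was already primed, with H4 leaning on Pd5, a vacant-like site open and no ligand needing to leave, so moving H4 the short remaining way ought to cost little. It took C4, benzylic and bearing the aryl ring, to have a weakened bond to H4 and a developing alkene that gained conjugation, both lowering the barrier further, while the bulky aroyl group and the large phosphine resisted the rotation that brought C4 toward the metal. It judged H4 tolerable opposite chloride, though the strong hydride donor still stretched the bond to chloride. It weighed the lost carbon-hydrogen and metal-carbon bonds against the new metal-hydride bond and a crowded styrene-like alkene, a modest acceptor, and called the step slightly uphill. A mildly uphill step, it reasoned, meant a somewhat late saddle, with Pd5-H4 nearly formed and C4-H4 well stretched.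

Now the calculation. OrbMol v2 imitates ωB97M-V/def2-TZVPD; a small network taught at that level on like steps corrected its electronic energies. Electronic energies hold no zero-point energy, and a hydrogen moves in this step. Gas-phase electronic energy is meant, counted from the first minimum. H4 crosses a 2.0 kcal/mol barrier. The barrier belongs to a single initial conformer. For the barrier the guess stood at 6.0 kcal/mol, 4.0 kcal/mol too high. The second minimum sits 2.9 kcal/mol below the first. The guess of 3.5 kcal/mol for the end minus the start turned out 6.4 kcal/mol too high. In one direction, forward or back, the barrier lies near the method's error.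

Turn next to the geometry, read at three points along the path. On Pd5, C3 lies opposite P2 at the start and the former H4 opposite Cl1 at the end, and no rearranged form was calculated. Watch H4 first. Before the step C4-H4 is 1.20 Å, at the transition state 1.63 Å. On C4-H4 in the transition structure the forecaster offered 1.50 Å, which is 0.13 Å too short. At the saddle point Pd5-H4 is 1.57 Å, after the step 1.52 Å. For Pd5-H4 at the saddle the forecast stood at 1.60 Å, 0.03 Å too long. Then follow the chain as it becomes the alkene. Before the step Pd5-C4 is 2.32 Å, at the transition state 2.26 Å. Pd5-C3 runs from 2.01 Å before the step to 2.12 Å at the saddle and to 2.31 Å after the step. C3-C4 runs from 1.49 Å before the step to 1.40 Å in the transition state and to 1.36 Å after the step. The remaining ligands finish the picture. Before the step Pd5-P2 is 2.38 Å, at the transition state 2.31 Å, after the step 2.25 Å. Pd5-Cl1 is 2.33 Å before the step, 2.38 Å in the transition structure and 2.42 Å after the step.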